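Let us put the reactant on the board, `C1[C@H]2C[CH2:8][O:3][C@@H]12`, and simply read it. C8 is a methylene carbon in the oxygen-containing ring. It carries the two hydrogens H8a and H8b, and its ring neighbours are the oxygen O3 on one side and another methylene carbon on the other. On the other side of O3 sits a ring-fusion carbon that belongs to the cyclopropane ring as well. The whole step is `C1[C@H]2C[CH2:8][O:3][C@@H]12>>C1[C@H]2C[C-:8]=[O+:3][C@@H]12.[H][H]`. Two bonds break, C8-H8a and C8-H8b, and one bond forms, H8a-H8b. What leaves is `[H][H]`, and what stays is `[C-:8]1=[O+:3][C@H]2C[C@H]2C1`, drawn with a negative formal charge on C8 and a positive one on O3, and with C8-O3 now drawn double where it was single. The carbon skeleton, the three-membered ring included, is drawn the same on both sides.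

What would we say about this with no computer at hand? The forecaster reasoned that two strong bonds to hydrogen must be paid for while only one new bond comes back. It thought that the oxygen lone pair next door should ease the cost, and that the carbon left behind should still be a high-energy species. The forecaster therefore expected a very costly step, and it expected the transition state to be late. The forecaster also argued that one hydrogen should have more room to swing toward its partner, so that C8-H8a should change before C8-H8b. Even so, it expected one continuous passage over a single transition state, a path that would run in one stage.

Now we walk along the computed path from the reactant end. Two conventions before any number goes up. On the energies, what follows is electronic energy at B3LYP-D3(BJ)/def2-SVP in the gas phase wherever nothing else is named, with each barrier counted from the minimum at the reactant end of the path. On the bonding, the bond orders are of Wiberg's kind, in the IAO basis and the charges are IAO charges.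

We begin at the very start of the stretch and look at the triangle C8, H8a, H8b, where the two hydrogens stand relative to the carbon and to each other: 1% into the stretch of the path in which the bonds change, the electronic energy at B3LYP-D3(BJ)/def2-SVP in the gas phase stands at 52.2 kcal/mol above the minimum at the reactant end of the path; H8a-H8b is 1.45 Å long (bond order 0.02), C8-H8a is 1.10 Å long (0.92), C8-H8b is 1.46 Å long (0.85).

The next thing to watch is the same triangle at the top of the energy profile, reading the distance between the hydrogens against the two carbon-hydrogen distances: 40% into that stretch the energy stands at 85.2 kcal/mol; H8a-H8b is 0.97 Å long (bond order 0.38), C8-H8a is 1.26 Å long (0.57), C8-H8b is 1.85 Å long (0.48).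

Where does that top lie among the bond changes? On the question of position, the blind forecast that the transition state would be late does not hold: judged by how far the bond changes have come, the transition state is central.

How high is the top? Going over it costs a barrier of 85.2 kcal/mol in electronic energy above the minimum at the reactant end of the path at B3LYP-D3(BJ)/def2-SVP in the gas phase. A single-point energy on the same geometries yields a barrier of 89.1 kcal/mol in electronic energy above the minimum at the reactant end of the path at ωB97M-V/def2-TZVP//B3LYP-D3(BJ)/def2-SVP in the gas phase. The blind forecast of 85.0 kcal/mol for the barrier in electronic energy above the minimum at the reactant end of the path at B3LYP-D3(BJ)/def2-SVP in the gas phase came out 0.2 kcal/mol too low, which counts as a hit.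

Do the two carbon-hydrogen bonds go one after the other? As to the sequence, the blind forecast that C8-H8a would change before C8-H8b along the path has the numbers leaning against it: they put C8-H8b ahead, though not by enough on every measure for a firm call.

What remains is the overall form of the profile from one end to the other, and here the forecast that the path would run in one stage holds: the path has a single stage.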